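`c1coc([C:1]#[C:6][CH2:8][B:2]2OCCO2)c1.FC(F)[CH:9]=[O:3]`

Notes on a ring. The bonds change in a ring of six atoms: C1, C6, C8, B2, O3 and C9, in that order around. The reaction as drawn: `c1coc([C:1]#[C:6][CH2:8][B:2]2OCCO2)c1.FC(F)[CH:9]=[O:3]>>FC(F)[C@H:9]([C:1](c1ccco1)=[C:6]=[CH2:8])[O:3][B:2]1OCCO1`. As drawn, from left to right, this step is a propargylboration of an aldehyde, in which the far end of the triple bond takes the carbonyl carbon over a ring of six. Partner A is `[C:6](#[C:1]c1ccco1)[CH2:8][B:2]1OCCO1`, which bears C1, B2, C6 and C8, and partner B is `[O:3]=[CH:9]C(F)F`, which bears O3 and C9.

Read the two sides against each other. C1-C9 forms, B2-O3 forms, and C8-B2 breaks: two bonds form and one breaks. In the drawing, O3-C9 drops to a single bond and C6-C8 rises to a double bond. In the product, C1, C6 and C8 are joined by two double bonds in a row.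

Which groups stand on these atoms? C1 carries the furan ring, C9 carries the difluoromethyl group and a hydrogen, and C8 carries two hydrogens. B2 belongs to a five-membered ring with two oxygens, and that ring stays intact on both sides.

That leaves the open questions. How long are the three bonds at the transition state? Which of them moves first? Where on the path does the transition state lie? Which partner gives electrons to the other? And how high is the climb?

Lengths come first. The optimised structure has C1-C9 at 2.20 Å and B2-O3 at 1.51 Å and C8-B2 at 1.78 Å at the transition state. For scale on the new bonds, take C1-C9 at 1.52 Å at the product end of the path and B2-O3 at 1.35 Å. For the breaking bond, take C8-B2 at 1.58 Å at the reactant end of the path.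

How far has each bond come in terms of bond order? The charges are IAO charges and the bond orders are of Wiberg's kind, in the IAO basis, at B3LYP-D3(BJ)/def2-SVP. B2-O3 has covered 65% of the way to its product bond order at the transition state. Beside it, C1-C9 has covered 31% of the way to its product bond order, and C8-B2 has covered 35% of the way to its product bond order. As for the sequence, along the path B2-O3 changes before C1-C9, and along the path C8-B2 and C1-C9 change together. On average the three forming and breaking bonds stand at 43% of their change in bond order at the transition state. Placing the saddle point on the path, the transition state is central, and along the path the bonds change in one stage.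

Now the electrons. The frontier orbitals are one way in: the gap from the HOMO of partner A to the LUMO of partner B at B3LYP-D3(BJ)/def2-SVP, 3.8 eV, is smaller than the gap from the HOMO of partner B to the LUMO of partner A at B3LYP-D3(BJ)/def2-SVP, 7.4 eV. Across the two partners, partner A has taken up 0.04 e of charge at the transition state, and partner B has given up 0.04 e of charge at the transition state. For O3, the atom that bonds to boron, the path starts with a charge of -0.36 e on O3 at the reactant end of the path, and the saddle point has a charge of -0.30 e on O3 at the transition state. C9, the carbonyl carbon, starts with a charge of 0.25 e on C9 at the reactant end of the path and then shows a charge of 0.17 e on C9 at the transition state.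

Energies close the notes. Energies are given in electronic energy at ωB97M-V/def2-TZVP//B3LYP-D3(BJ)/def2-SVP in the gas phase and a barrier is counted from the complex of the two partners, unless something else is named. The climb comes out as a barrier of 14.1 kcal/mol at ωB97M-V/def2-TZVP//B3LYP-D3(BJ)/def2-SVP in the gas phase, in electronic energy, above the complex of the two partners. The step ends with a reaction energy of -37.4 kcal/mol at ωB97M-V/def2-TZVP//B3LYP-D3(BJ)/def2-SVP in the gas phase, in electronic energy, between the minima at the two ends of the path.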